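Student: If I see only the two drawn structures, how high a barrier and what kind of transition state can I estimate for this swap of two oxygen groups?

The forecaster's first thought was that two oxygen substituents would have to trade places between neighbouring carbons. Let me set the drawings down before I retell the rest. The reactant is `C[C@H:6]([O:9]N)[CH2:1][OH:2]` and the product is `C[C@@H:6]([OH:2])[CH2:1][O:9]N`. In the reactant C6 carries a methyl group and the aminooxy oxygen O9, and its neighbour C1 carries the hydroxyl oxygen O2. In the product O2 stands on C6 and O9 on C1. Four bonds change between the two drawings. C6-O9 breaks and C1-O2 breaks. C6-O2 forms and C1-O9 forms. The reacting atoms form a ring of four atoms at the transition state.

Now the reasoning. The forecaster pictured both oxygens bridging the two carbons at the saddle point, and it pictured each oxygen as partly bonded to both carbons. It reasoned that such an exchange of two single bonds next to one carbon-carbon bond would have no orbital continuity to ease it. The barrier should therefore be very high, and the forecaster thought that it would stand near the cost of simple homolysis. The oxygen lone pairs were expected to help somewhat, since each bridging oxygen could keep a partial grip on both carbons. The forecaster thought the nitrogen on O9 would change little. It reasoned that the methyl group on C6 might support some positive character at that carbon.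

On the look of the transition state, the forecaster argued from the two sides. Each side would carry one hydroxyl and one aminooxy group, one on a primary and one on a secondary carbon, so the two were expected to be close in energy. The forecaster concluded that the transition state should be central. The breaking and the forming bond at C6 were both expected to be stretched to similar lengths. The forecaster judged the aminooxy oxygen the poorer bridging partner, so the breaking C6-O9 should be the somewhat longer of the two.

Bond orders (Wiberg, IAO basis) and IAO charges are ours, at B3LYP-D3(BJ)/def2-SVP on the geometries of the RGD1 data set. The saddle point and the energies are that set's own: electronic energies at B3LYP-D3/TZVP in the gas phase, each side as the set optimised it. The set assigned the saddle point to this reaction with a trained classifier, and it reports no path followed from it at a DFT level. In the set the step runs the other way round, from the side told here as the product; the barrier at the set's level is counted from the set's own energies of the saddle point and of the side told here as the reactant.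

We begin with the geometry at C6, the carbon that bears the methyl group. The optimised saddle point has C6-O9 at 2.05 Å at the transition state. On this breaking bond: the forecast of 2.06 Å for C6-O9 came out 0.01 Å too long, which counts as a hit. The incoming oxygen at the same carbon gives C6-O2 at 1.98 Å. The forecast of 2.02 Å for C6-O2 came out 0.04 Å too long, which counts as a hit. At the other carbon the calculation finds C1-O2 at 1.92 Å and C1-O9 at 1.98 Å.

Lengths alone do not say what share of its change each bond has made, and the bond orders speak to that question. For the two breaking bonds, C6-O9 has made 67% of its change in bond order, and C1-O2 has made 58% of its change in bond order. For the two forming bonds, C6-O2 has made 37% of its change in bond order, and C1-O9 has made 36% of its change in bond order. At C6 itself, C6-O9 is further along than C6-O2 at the transition state. Over the whole ring, the four forming and breaking bonds have made 49% of their change in bond order on average at the transition state. As to where the saddle point lies between the two sides, the blind forecast that the transition state would be central holds: this is a central transition state.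

The energies come last. Between reactant and product the computed balance is a -0.4 kcal/mol reaction energy. For the back reaction there is a reverse barrier of 73.7 kcal/mol above the product. The forward step, the one you asked about, has a barrier above the reactant that comes to 73.3 kcal/mol. For that height, the blind forecast of 75.0 kcal/mol for the barrier came out 1.7 kcal/mol too high, which counts as a hit.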